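`CN(C)C(=O)[CH:5]=[N+:6]=[N-:4].c1cc([C:7]#[CH:8])ccn1`

Start with what sits on the reacting atoms, the way I would at the drawing board. One partner stays the same in all four reactions: `[CH:8]#[C:7]c1ccncc1`, a terminal alkyne with a pyridine ring on its inner carbon. That inner carbon is C7, the ring is attached there through the ring carbon opposite the ring nitrogen, and the outer carbon C8 holds a hydrogen. The other partner is a diazo compound with one hydrogen and one group on its carbon C5, and C5 is joined to N6, which is joined to the end nitrogen N4. The group on C5 is the one thing that varies. The dimethylcarbamoyl member, drawn in full with its labels, is `CN(C)C(=O)[CH:5]=[N+:6]=[N-:4].c1cc([C:7]#[CH:8])ccn1>>CN(C)C(=O)[C@H:5]1[N:6]=[N:4][CH:8]=[C:7]1c1ccncc1`.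

Reading that drawing, two bonds form, C5-C7 and N4-C8, and the atoms C5, N6, N4, C8 and C7 become a ring of five atoms. The bond C5-N6 drops to a single bond, the triple bond C7-C8 ends as a double bond, and the plus and minus charges drawn on the nitrogens are gone in the product. C5 is then a ring carbon that still has its hydrogen and its group.

Now the four groups. In `CN(C)C(=O)[CH:5]=[N+:6]=[N-:4]` the atom on C5 is a carbonyl carbon, and that carbon also bears a nitrogen with two methyl groups. In `[N-:4]=[N+:6]=[CH:5]c1ccccc1` C5 carries a phenyl ring directly, and `[N-:4]=[N+:6]=[CH:5]c1ccc(Cl)cc1` has the same ring with a chlorine on the ring carbon opposite the one attached to C5. In `CC(C)(C)[CH:5]=[N+:6]=[N-:4]` the atom on C5 is a saturated carbon with three methyl groups on it. That gives three kinds of neighbour for C5: a carbonyl carbon, a ring carbon in the phenyl and 4-chlorophenyl members, and a saturated carbon. In every member the group sits directly on a reacting atom.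

From the structures alone, the forecaster reasoned that the pyridine ring would make the triple bond a good acceptor. It reasoned that the barrier should then depend mainly on how electron-rich and how easily distorted the diazo partner was. The forecaster expected that a group pushing the diazo carbon up in energy would speed the reaction, while it expected that a group draining that carbon would slow it. The forecaster thought that the tert-butyl group would act as a pure donor and leave the diazo unit reactive, and it expected that this member would have the lowest barrier. The forecaster thought that the phenyl ring would conjugate with the diazo carbon and stabilize the starting material, and it thought that pyramidalizing C5 would cost energy. The phenyl member should therefore lie above the tert-butyl member. The forecaster reasoned that the chlorine would withdraw density and weaken the diazo carbon as a donor a little further, and it expected that the 4-chlorophenyl member would sit just above the phenyl member. The forecaster argued that the amide carbonyl on C5 would spread the negative charge of the dipole onto oxygen. It judged that this stabilized, electron-poor diazo compound would be a poor match for the electron-poor alkyne, and it expected that the dimethylcarbamoyl member would have the highest barrier.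

Time to bring in energies. The setting, unless another is named: electronic energy, ωB97M-V/def2-TZVP//B3LYP-D3(BJ)/def2-SVP, the gas phase, with a barrier measured from the separated molecules.

On the barriers: the blind forecast that the barriers would rise in the order the tert-butyl member, the phenyl member, the 4-chlorophenyl member and the dimethylcarbamoyl member holds as far as the calculation tells them apart: in rising order of the barrier in electronic energy above the separated molecules at ωB97M-V/def2-TZVP//B3LYP-D3(BJ)/def2-SVP in the gas phase: the tert-butyl member, 12.9 kcal/mol, and the phenyl member, 13.7 kcal/mol, and the 4-chlorophenyl member, 13.8 kcal/mol, about the same; the dimethylcarbamoyl member, 16.9 kcal/mol. The whole series spans a range of 4.0 kcal/mol between the lowest and the highest value of the barrier in electronic energy above the separated molecules at ωB97M-V/def2-TZVP//B3LYP-D3(BJ)/def2-SVP in the gas phase in the series.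

Does the overall reaction energy move from member to member along with that? In rising order of the reaction energy in electronic energy between the separate, relaxed molecules of the two sides at ωB97M-V/def2-TZVP//B3LYP-D3(BJ)/def2-SVP in the gas phase: the tert-butyl member, -58.5 kcal/mol; the phenyl member, -53.4 kcal/mol, and the 4-chlorophenyl member, -53.3 kcal/mol, about the same; the dimethylcarbamoyl member, -50.0 kcal/mol.

Next, the transition state itself: how close have the reacting atoms come? In rising order of the length of N4-C8 at the transition state: the dimethylcarbamoyl member, 2.11 Å, and the 4-chlorophenyl member, 2.13 Å, and the phenyl member, 2.13 Å, about the same; the tert-butyl member, 2.19 Å. The optimised structures have C5-C7 at 2.30 Å at the transition state of the dimethylcarbamoyl member and C5-C7 at 2.32 Å at the transition state of the phenyl member. They also have C5-C7 at 2.32 Å at the transition state of the 4-chlorophenyl member and C5-C7 at 2.34 Å at the transition state of the tert-butyl member.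

Distances alone leave the electrons out of it. Bond orders are Wiberg bond orders in the IAO basis, at B3LYP-D3(BJ)/def2-SVP. How far has the reaction got at the top of the climb? The transition state is early in all four members.

Take the dimethylcarbamoyl member: C5-C7 has made 28% of its change in bond order at the transition state of the dimethylcarbamoyl member, and N4-C8 has made 31% of its change in bond order. N4-C8 and C5-C7 are about equally far along at the transition state of the dimethylcarbamoyl member. Turning to the phenyl member, C5-C7 has made 25% of its change in bond order at the transition state of the phenyl member, and N4-C8 has made 30% of its change in bond order. For the 4-chlorophenyl member, C5-C7 has made 26% of its change in bond order at the transition state of the 4-chlorophenyl member, and N4-C8 has made 30% of its change in bond order. The tert-butyl member remains: C5-C7 has made 27% of its change in bond order at the transition state of the tert-butyl member, and N4-C8 has made 27% of its change in bond order. At the transition state of the tert-butyl member, N4-C8 and C5-C7 are about equally far along.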